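In `C[C:5](N[CH:3]=[O:7])=[CH2:1]>>C[C@:5]12N[C@H:3]1[O:7][CH2:1]2`, the bonds to be made are C5-C3 and C1-O7; C5-C1 drops to a single bond and C3-O7 drops to a single bond. The steps of one class all share one pattern of changing bonds between the same elements; in this step a carbon-carbon bond forms, a carbon-oxygen bond forms, a carbon-carbon double bond becomes a single bond and a carbon-oxygen double bond becomes a single bond; the members are steps that start from one molecule, taken from a public data set and computed anew. In the steps of one class the same bonds change and the same ones share an atom; the members have at most 9 non-hydrogen atoms.

What stands at these four atoms in the starting molecule? It is an open-chain molecule with one nitrogen in the middle, and that nitrogen bears one hydrogen. On one side of the nitrogen stands C5, which carries a methyl group and the double bond to the methylene carbon C1. On the other side stands C3, a formyl carbon with one hydrogen and the double bond to O7. C3 and C5 are linked through the nitrogen alone.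

What shape do the reacting atoms take at the saddle point? C1, C3, C5 and O7 form a ring of four atoms there.

What is new in the product? C5-C3 closes a three-membered ring with the nitrogen, and C1-O7 closes a four-membered ring of C5, C3, O7 and C1. The two rings share the C5-C3 bond. C5 now bears the methyl group, the nitrogen, C3 and C1. C3 bears one hydrogen, the nitrogen, C5 and O7. O7 is a ring oxygen between C3 and C1.

Barriers from the minimum at the reactant end of the path, in electronic energy, in the gas phase, on geometries optimised at B3LYP-D3(BJ)/def2-SVP. This step's barrier is 97.8 kcal/mol at M06-2X/def2-TZVP and 95.8 kcal/mol at ωB97M-V/def2-TZVP: it moves by -2.0 kcal/mol. Over 118 steps of the class, computed alike, that change has a median of -1.8 kcal/mol; its middle eight tenths run from -2.7 kcal/mol to -0.7 kcal/mol: this step lies inside that span. The rule to carry over to a next step of this class computed alike: barrier at M06-2X/def2-TZVP plus the class's median gives the barrier at ωB97M-V/def2-TZVP, within 1.1 kcal/mol for eight of ten or more of the steps counted. Taken as it is, this step's barrier at M06-2X/def2-TZVP misses the one at ωB97M-V/def2-TZVP by 2.0 kcal/mol; once the median is added the distance is 0.2 kcal/mol (the sum: 96.0 kcal/mol): within the allowance. This step is itself among the 118 steps counted.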